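Good morning, everyone. Here is the step, with its labels: `COC(=O)[C@]1(CO)C[C@H:4]2[N:8]=[N:5][C@:3]1(C)[N:9]=[N:2]2>>COC(=O)[C@]1(CO)C[CH:4]=[N:8][N:5]=[C:3]1C.[N:2]#[N:9]`. Look at the left-hand side and start with what sits on the reacting atoms. C3 carries a methyl group and has no hydrogen. C4 carries one hydrogen. What stands next to them? Beside C3 you find a quaternary ring carbon, and that carbon holds two groups, a methyl ester and a hydroxymethyl group. Beside C4 you find a methylene, and that methylene is bonded to the same quaternary carbon. The two reacting carbons are therefore different as drawn: a methyl group on one, a hydrogen on the other, and the ester-bearing carbon right beside the methyl-bearing one.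

The step drawn here, read from left to right, is a retro-Diels-Alder loss of dinitrogen from the bicyclic adduct of an azine and an alkene.

Now the skeleton. What does the reactant `COC(=O)[C@]1(CO)C[C@H:4]2[N:8]=[N:5][C@:3]1(C)[N:9]=[N:2]2` look like? C3 and C4 are the two bridgehead carbons, and three bridges of two atoms each join them: N9 and N2, then N5 and N8, then the quaternary carbon and the methylene. Each of the two nitrogen bridges is drawn with a double bond between its atoms.

Which bonds break? Two of them: C3-N9 and N2-C4. These are the bonds that tie the N9-N2 bridge to the rest of the molecule, so that bridge leaves as a molecule of its own, `[N:2]#[N:9]`. On the way, N9-N2, a double bond in the reactant, rises to the triple bond of dinitrogen.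

What stays behind? You are left with `COC(=O)[C@]1(CO)C[CH:4]=[N:8][N:5]=[C:3]1C`, a single six-membered ring. Walk around it: the quaternary carbon, the methylene, C4, N8, N5, C3, and back to the quaternary carbon. In this ring C3-N5 rises to a double bond, C4-N8 rises to a double bond, and N8-N5 drops to a single bond. Does any new pair of atoms get joined? No: every bond in the two products already links the same two atoms in the reactant. The methyl group still sits on C3, the hydrogen still sits on C4, and the ester and the hydroxymethyl group still share their carbon.

A bond's progress is the share made of its change in Wiberg bond order from end to end of the path; the energies, electronic, in the gas phase, at B3LYP-D3(BJ)/def2-SVP, count from the minimum at the reactant end of the path. 9.2 kcal/mol is the barrier, -37.5 kcal/mol the reaction energy. The saddle point has C3-N9 at 1.84 Å (bond order 0.55) and N2-C4 at 1.78 Å (bond order 0.59). At the saddle point the two breaking bonds have come 41% of their way on the mean; its class, 376 steps computed alike, has a median of 39%, with eight of ten from 36% to 42%: this step lies at the upper edge of that span, within a point of its end. Of these steps the half with a reaction energy of -35.3 kcal/mol or under has its saddle points at a median of 38%, the other half at 39%: within a point of each other: in this class the two halves do not part; this step is of the more downhill half. Beside two other classes computed alike, from the most downhill on, each with its median reaction energy and the median of how far the bonds have come at its saddle points: this step's own class, 376 steps: -35.3 kcal/mol, 39%; 176 steps of the kind a 6 pi electrocyclic ring closure: -22.7 kcal/mol, 40%; 189 steps of the kind a loss of dihydrogen from a five-membered ring (a 1,4-elimination across the ring): +10.5 kcal/mol, 47%. Eight of ten or more of the steps of this step's class keep within 3 points of its median; allow for as much on a next step of the class.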